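What changes in the step `c1(n[nH]c(C(c2[c:2]([cH:6][c:9](c(c2)Cl)Cl)[O:10][C:1](C)([CH:3]=[CH2:5])C)=O)c1)C(F)(F)F>>C(=O)(C1=CC(Cl)=[C:9](Cl)[C@@H:6]([C:2]1=[O:10])[CH2:5][CH:3]=[C:1](C)C)c1cc(C(F)(F)F)n[nH]1`, and how high is its barrier?

C1 carries two methyl groups, the ether oxygen O10 and C3, whose double bond runs to the terminal C5. O10 sits on the ring carbon C2. One ring neighbour of C2 bears the ketone that links the ring to a pyrazole with a trifluoromethyl group. The other neighbour, C6, carries a hydrogen and stands next to C9, and C9 and the ring carbon beside it each bear a chlorine. What happens here is a Claisen shift of an allyl aryl ether.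

As drawn, C5-C6 forms and C1-O10 breaks. O10-C2 and C3-C1 rise to double bonds, while C5-C3, C2-C6 and C6-C9 drop to single bonds. In the product, C6 holds its hydrogen and the new chain, and O10 is a carbonyl oxygen on C2.

How long are the two reacting bonds at the saddle point, and how far has each listed bond changed there? Here Wiberg bond orders stem from GFN2-xTB. The computation returns C1-O10 at 1.47 Å in the path's first minimum and C5-C6 measuring 1.57 Å at the end of the path. The saddle point shows lengths of 2.23 Å for C5-C6 and 2.25 Å for C1-O10 in the transition structure. The two reacting bonds carry a C5-C6 bond order of 0.29 and a C1-O10 bond order of 0.19. In the chain, the optimised structure shows a C3-C1 bond order of 1.41 and a C5-C3 bond order of 1.50. At the ring, the values are an O10-C2 bond order of 1.45, a C2-C6 bond order of 1.19 and a C6-C9 bond order of 1.28.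

How high is the barrier, and where does the step finish? For the energies, gas-phase electronic energy is meant, measured from the starting minimum, if nothing else is said. A neural network potential named OrbMol v2 produced the energies and coordinates. The step faces a 28.6 kcal/mol barrier. Its balance is a reaction energy that comes to 4.9 kcal/mol between the two end minima. The path started from one initial conformer. The potential imitates ωB97M-V/def2-TZVPD. The energy of the saddle point was lowered by three tenths of a kcal/mol, a shift fitted to DFT on related steps.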